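Student: From one and the same amino diene the data set holds two reactions; which bonds does each one change, and how high is each barrier?

Let us begin with the fork. Both channels have the same reactant, `C/C=C(C)/C(N)=C/N`, a chain of four conjugated carbons that bears two amino groups and two methyl groups. To keep the atoms apart I use the labels: `C/C=[C:3](C)/[C:1](=[CH:9]/N)[NH2:5]` shows C3, C1, C9 and N5, and `C/[CH:7]=[C:3](C)/[C:1](N)=[CH:9]/N` adds C7, the carbon at the other tip of the diene.

In channel 2, written `C/C=[C:3](C)/[C:1](=[CH:9]/N)[NH2:5]>>C/C=[C:3](\C)[CH:9](N)[C-:1]=[NH2+:5]`, the butenyl group that hangs on C1 through C3 is found on the neighbouring carbon in the product. C3-C9 forms. C1-C3 breaks. The product `C/C=[C:3](\C)[CH:9](N)[C-:1]=[NH2+:5]` is drawn with a negative formal charge on C1 and a positive one on N5, and C1 has only two neighbours there. The reacting atoms C1, C3 and C9 form a ring of three atoms at the saddle point.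

In channel 1, written `C/[CH:7]=[C:3](C)/[C:1](N)=[CH:9]/N>>C[CH:7]1[CH:9](N)[C:1](N)=[C:3]1C`, nothing is cut. C9-C7 forms between the two tips of the diene, and the product `C[C:3]1=[C:1](N)[CH:9](N)[CH:7]1C` is a four-membered ring. C1-C9 drops to a single bond, C3-C7 drops to a single bond, and C1-C3 rises to a double bond. The reacting atoms form a ring of four atoms at the saddle point.

What is open, then? How does each saddle point look, how far have the bonds come there, and how high does each one stand?

Take channel 2. With one bond made and one given up at the same carbon, the question is where C3 sits between its two partners, and the geometry has C3-C9 at 1.75 Å and C1-C3 at 1.75 Å at the transition state of channel 2. For the degree of change a definition is needed: by bond order is meant the Wiberg bond order in the IAO basis, at B3LYP-D3(BJ)/def2-SVP on the data set's geometries. On that measure, the two forming and breaking bonds have made 52% of their change in bond order on average at the transition state of channel 2. Which of the two has come further? C3-C9 is further along than C1-C3 at the transition state of channel 2, and the calculation gives a synchronicity of 0.83 at the transition state of channel 2.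

Now channel 1, where only one bond is new. Its saddle point shows a C9-C7 distance of 2.16 Å at the transition state of channel 1. On where both saddle points lie between their two sides: the transition state is central in both channels.

Next the energies, and a word on convention before them: barriers are counted from the reactant as the data set optimised it on its own; unless something else is named they are given in electronic energy, in the gas phase, at B3LYP-D3/TZVP. The energies are the RGD1 data set's own, at B3LYP-D3/TZVP; the set assigned each saddle point to its reaction with a trained classifier and reports no path followed from any of them at a DFT level; bond orders and charges are ours, at B3LYP-D3(BJ)/def2-SVP on the data set's geometries.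

What does each product side cost? By the calculation, the reaction energy in electronic energy at B3LYP-D3/TZVP in the gas phase (between the molecules of the two sides, each as the data set optimised it on its own) on channel 1, 9.1 kcal/mol, is lower than that on channel 2, 41.5 kcal/mol.

And the barriers themselves? The calculation finds that going from channel 1 to channel 2 raises the barrier in electronic energy at B3LYP-D3/TZVP in the gas phase (above the reactant as the data set optimised it on its own) by 28.7 kcal/mol, from 32.4 kcal/mol to 61.1 kcal/mol. The verdict of these numbers is that channel 1 is favoured over channel 2, of the channels that the data set holds from this reactant.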